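`CC(=O)[N-:4]/[N+:6](C)=[N:3]/C.C/[CH:1]=[CH:8]/CC#N`

What does exchanging the cyanomethyl group on C8 for a methoxy group do to the barrier and the transition state of this cycloaddition? As drawn, the nitrogen reactant `C/[N:3]=[N+:6](\C)[N-:4]C(C)=O` has an acetyl group on N4 and methyl groups on N6 and N3, and it meets an alkene whose C1 bears a methyl group. In the cyanomethyl member the alkene is `C/[CH:1]=[CH:8]/CC#N`, with a methylene between C8 and the cyano group; in the methoxy member it is `C/[CH:1]=[CH:8]/OC`, with the oxygen bonded directly to C8. N3-C8 forms and N4-C1 forms, so the changed group sits on an atom that gains a bond.

From these structures the forecaster reasoned that the acetyl group would leave the nitrogen reactant as the electrophilic partner. The methoxy oxygen should push its lone pair into the double bond. Positive character developing at C8 should also find support in the methoxy group. The forecaster judged the cyanomethyl alkene to be essentially unactivated, with no such support at C8. The forecaster expected the methoxy member to have the lower barrier, and it guessed a size for the gap.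

Energies are given in electronic energy at ωB97M-V/def2-TZVP//B3LYP-D3(BJ)/def2-SVP in the gas phase, unless something else is named, and a barrier is counted from the separated molecules. The blind forecast that the methoxy member would have the lower barrier does not hold: the barrier in electronic energy above the separated molecules at ωB97M-V/def2-TZVP//B3LYP-D3(BJ)/def2-SVP in the gas phase for the cyanomethyl member, 14.6 kcal/mol, is lower than that for the methoxy member, 16.6 kcal/mol. On the size of the gap, the blind forecast of 3.0 kcal/mol for the gap by which the methoxy member would lie below the other, both barriers taken in electronic energy above the separated molecules at ωB97M-V/def2-TZVP//B3LYP-D3(BJ)/def2-SVP in the gas phase, came out 5.0 kcal/mol too large. In the calculation, the barrier in electronic energy above the separated molecules at ωB97M-V/def2-TZVP//B3LYP-D3(BJ)/def2-SVP in the gas phase of the cyanomethyl member lies 2.0 kcal/mol below that of the methoxy member.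

Both members pass through an exo transition state. Endo and exo go by the alkene's methyl group here, and not by the group that is varied. The bond to ask about is N3-C8, which forms at the carbon carrying the changed group. N3-C8 at the transition state of the methoxy member, 2.07 Å, is shorter than that bond at the transition state of the cyanomethyl member, 2.11 Å. The partner bond is N4-C1, and each transition state can set it beside N3-C8. In the cyanomethyl member, N3-C8 at the transition state of the cyanomethyl member, 2.11 Å, is longer than N4-C1, 2.05 Å. In the methoxy member, N3-C8 at the transition state of the methoxy member, 2.07 Å, and N4-C1, 2.06 Å, are about the same.

The bond orders are of Wiberg's kind, in the IAO basis, at B3LYP-D3(BJ)/def2-SVP. The two members are about the same in the N4-C1 distance, the share of its change in bond order that N3-C8 has made and the share of its change in bond order that N4-C1 has made, all at the transition state. As for progress, N4-C1 and N3-C8 are about equally far along at the transition state of the cyanomethyl member, and N4-C1 and N3-C8 are about equally far along at the transition state of the methoxy member. On the position along the path, the transition state is central in both members.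

The step ends in the ring products `CC(=O)N1[C@H](C)[C@@H](CC#N)N(C)N1C` and `CO[C@@H]1[C@@H](C)N(C(C)=O)N(C)N1C`. The reaction energy in electronic energy between the separate, relaxed molecules of the two sides at ωB97M-V/def2-TZVP//B3LYP-D3(BJ)/def2-SVP in the gas phase for the methoxy member, -47.0 kcal/mol, is higher than that for the cyanomethyl member, -49.7 kcal/mol. For comparison, the barrier in electronic energy above the separated molecules at B3LYP-D3(BJ)/def2-SVP in the gas phase for the cyanomethyl member, 6.7 kcal/mol, is lower than that for the methoxy member, 9.1 kcal/mol.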